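At the reactant end of the path, before any bond has started to change, there is a single molecule to look at: a ketone built on a four-membered ring, carrying a short side chain that ends in a cyano group. Its labelled structure is `N#CC[C@@H:9]1[CH2:6][CH2:3][C:1]1=O`. The whole step as drawn is `N#CC[C@@H:9]1[CH2:6][CH2:3][C:1]1=O>>N#CC[CH:9]=[CH2:6].O=[C:1]=[CH2:3]`. The step drawn here, read from left to right, is a [2+2] cycloreversion of a cyclobutanone to a ketene and an alkene.

Walk round the ring of the starting ketone and it has four atoms: C1, C3, C6 and C9, in that order, with C9 bonded back to C1. C1 is the carbonyl carbon: it bears the oxygen and has no hydrogen. C3 and C6 are plain methylene groups, with two hydrogens on each and nothing else. C9 carries one hydrogen and the side chain, a methylene group joined to the cyano group, and it is the one stereocentre drawn in the molecule. The carbon of the cyano group is separated from C9 by that methylene. So C9 is bonded to the carbonyl carbon on one side and to the methylene C6 on the other, while C3 is bonded to C1 and C6.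

To get from the ring to the two products, two ring bonds break: C3-C6 and C9-C1. They are opposite sides of the ring and share no atom. The other two ring bonds stay in place and change in kind: C3-C1 rises to a double bond, and C6-C9 rises to a double bond.

Now look at what leaves on each side. C1 and C3 go off with the oxygen as the ketene `[CH2:3]=[C:1]=O`: C1 is its central carbon, bonded to the oxygen, and C3 is its methylene end, with both its hydrogens. C6 and C9 go off as the alkene `[CH2:6]=[CH:9]CC#N`: C6 is a methylene end, and C9 is a doubly bonded carbon with one hydrogen and the side chain. C9 has three neighbours in that product, and no stereocentre remains in it. For a synthetic chemist this is one ring ketone coming apart into two neutral molecules, with no reagent drawn. Every hydrogen stays on the carbon that carried it in the ketone.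

A bond's progress is the share made of its change in Wiberg bond order from end to end of the path; the energies, electronic, in the gas phase, at B3LYP-D3(BJ)/def2-SVP, count from the minimum at the reactant end of the path. The step has a barrier of 52.8 kcal/mol and a reaction energy of +24.6 kcal/mol. The saddle point has C3-C6 at 2.49 Å (bond order 0.32) and C9-C1 at 1.78 Å (bond order 0.57). There the two breaking bonds have come 54% of their way on the mean; in its class, 32 steps computed alike, the median is 52% and eight of ten lie between 49% and 56%: this step lies inside that span. These steps split at their median reaction energy, +22.7 kcal/mol: the less uphill half has its saddle points at a median of 51%, the other half at 52%: in this class the two halves do not part clearly; this step is of the more uphill half. The 87 classes computed alike, cut in three by their median reaction energies: in the most downhill third (-107.9 kcal/mol to -31.5 kcal/mol) the classes' saddle points lie at a median of 27%, in the middle third at 39%, in the third at the uphill end (-9.5 kcal/mol to +39.7 kcal/mol) at 51%; this step's class, at +22.7 kcal/mol, is of the last third; for related steps textbooks know this direction, the more downhill the earlier the saddle point, as the Hammond postulate. In 97 of every 100 steps of this step's class the bond that stands in C3-C6's place is further along at the saddle point than the one in C9-C1's, in 0 the other way round; in 3 the two are level or no call can be made; in this step C3-C6 is the further along.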